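The pentafluorophenyl member as drawn: `C/[C:5](c1c(F)c(F)c(F)c(F)c1F)=[S+:6]\[O-:8].N#C[C:7]#[C:3]C#N>>C[C@@:5]1(c2c(F)c(F)c(F)c(F)c2F)[S:6][O:8][C:3](C#N)=[C:7]1C#N`

The 4-cyanophenyl member as drawn: `C/[C:5](c1ccc(C#N)cc1)=[S+:6]\[O-:8].N#C[C:7]#[C:3]C#N>>C[C@@:5]1(c2ccc(C#N)cc2)[S:6][O:8][C:3](C#N)=[C:7]1C#N`

The pair shown is made of two reactions of a single class: each time, from left to right as drawn, a 1,3-dipolar cycloaddition of a sulfine (a thiocarbonyl oxide) to an alkyne.

Same in both: one left-hand partner is the alkyne, C7 triple-bonded to C3, with a cyano group on each of those two carbons. The other partner is a sulfine in which C5 carries a methyl group and is double-bonded to S6, and S6 bears O8. S6 has a formal positive charge there, O8 a formal negative one. The right-hand side of each member is one neutral molecule with a five-membered ring running C5, S6, O8, C3, C7 and back to C5. Two bonds form: C5-C7 and O8-C3. C5-S6 drops to a single bond. C7-C3 is a triple bond on the left and a double bond on the right. Both formal charges are gone on the right.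

The one changed group is the aryl group: pentafluorophenyl in the pentafluorophenyl member, with fluorine on all five free ring carbons, and 4-cyanophenyl in the 4-cyanophenyl member, with a cyano group on the ring carbon opposite the point of attachment. On both sides of each reaction this group sits on C5, itself an atom whose bonds change. Those fluorines and that cyano group stand further off, out on the aryl ring.

Reactants and products keep the structures optimised at B3LYP-D3(BJ)/def2-SVP, at whichever level their energy is computed; what is compared throughout is the electronic reaction energy in the gas phase; right-hand side less left-hand side, taken between the separate, relaxed molecules of the two sides: that is either member's reaction energy; reaction energies are ranked with their signs, the more negative being the lower, and not ranked at 1.0 kcal/mol or less apart.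

Taken at B3LYP-D3(BJ)/def2-SVP, the reaction energy is -53.0 kcal/mol in the pentafluorophenyl member's case and -53.1 kcal/mol in the 4-cyanophenyl member's: too close to call, the difference being 0.1 kcal/mol.

At ωB97M-V/def2-TZVP the pentafluorophenyl member shows a reaction energy of -48.0 kcal/mol, the 4-cyanophenyl member one of -49.3 kcal/mol; the 4-cyanophenyl member's reaction energy is the lower of the two, by 1.3 kcal/mol.

Subtracting the pentafluorophenyl member's reaction energy from the 4-cyanophenyl member's gives the energy of a formal exchange: the 4-cyanophenyl member's reaction forwards, the pentafluorophenyl member's backwards.

Between B3LYP-D3(BJ)/def2-SVP and ωB97M-V/def2-TZVP the shifts in reaction energy are +5.0 kcal/mol for the pentafluorophenyl member, +3.8 kcal/mol for the 4-cyanophenyl member: the difference goes from -0.1 kcal/mol to -1.3 kcal/mol, a change of 1.2 kcal/mol.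

In this class, where 617 pairs of 500 reactions are counted, the median sizes are 11.7 kcal/mol for the shift of a reaction energy and 0.6 kcal/mol for the change of a difference; in eight pairs out of ten the change stays at 1.9 kcal/mol or less; a lower member is named at B3LYP-D3(BJ)/def2-SVP in 470 pairs; at ωB97M-V/def2-TZVP that member stays lower in 400, gives way in none, and the call is too close in 70; this pair was itself counted for the class.

If a pair is a new one of this class, the difference at ωB97M-V/def2-TZVP can be put equal to the one at B3LYP-D3(BJ)/def2-SVP, a rule that is off by 1.9 kcal/mol or less eight times out of ten; of the 470 ranked pairs the ranking survives in 400; one reaction energy alone shifts by 11.7 kcal/mol in the median, at least double the 0.6 kcal/mol of a difference; what is measured is the change of level, not the error of either level.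

Carried over unchanged, this pair's difference would be off by 1.2 kcal/mol, within the 1.9 kcal/mol allowed; at B3LYP-D3(BJ)/def2-SVP no lower member can be named, while at ωB97M-V/def2-TZVP the 4-cyanophenyl member lies lower.

How often such an estimate holds was counted on some computed cases of the class; for further cases it may hold less often.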